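`C/[N:7]=[CH:8]/[O:5][CH:3]=O>>C[N:7]([CH:8]=[O:5])[CH:3]=O`

`C/[N:7]=[CH:8]/[O:5][C:3](=O)c1ccco1>>C[N:7]([CH:8]=[O:5])[C:3](=O)c1ccco1`

The two reactions drawn here belong to one class: read from left to right, each is a Mumm rearrangement.

The single change between the two drawings is the group on C3: a hydrogen in the hydrogen member, a 2-furyl ring in the 2-furyl member. The rest of the two starting molecules is drawn alike. A methyl group sits on N7, N7 is double-bonded to C8, C8 carries a hydrogen and a single bond to O5, and O5 is bonded to C3. C3 also carries a carbonyl oxygen of its own, which makes it an acyl carbon sitting on O5. The 2-furyl ring has five atoms, four carbons and one oxygen, and it is attached through the carbon next to that ring oxygen. In both reactions the N7-C3 bond forms and the O5-C3 bond breaks, so C3 leaves O5 and ends up on N7. C8-O5 rises to a double bond and C8-N7 drops to a single bond. The changed group stands directly on C3, the atom that gains one bond and loses another, and none of its own bonds is drawn as changing. In each product N7 carries three carbons: the methyl carbon, C8 as a formyl carbon with O5 as its carbonyl oxygen, and C3 with its hydrogen or 2-furyl ring.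

No structure is optimised anew in the solvent model: the geometries are the gas-phase ones; either member's barrier starts from the reactant at its lowest located minimum; the numbers compared are electronic energies at B3LYP-D3(BJ)/def2-SVP; gaps of 1.0 kcal/mol or less are left uncalled.

For the hydrogen member the barrier in the gas phase is 22.8 kcal/mol, for the 2-furyl member it is 21.5 kcal/mol: the two lie 1.3 kcal/mol apart, and the 2-furyl member has the lower barrier.

In a conductor-like polarizable continuum model of toluene the calculation gives 21.9 kcal/mol for the hydrogen member and 21.4 kcal/mol for the 2-furyl member: the two lie 0.5 kcal/mol apart, too close to call.

Set against the gas phase, the conductor-like model of toluene moves the hydrogen member's barrier by -0.9 kcal/mol and the 2-furyl member's by -0.1 kcal/mol; taken as the 2-furyl member's barrier less the hydrogen member's, the gap is -1.3 kcal/mol in the gas phase and -0.5 kcal/mol in the conductor-like model of toluene, a move of 0.8 kcal/mol.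

Taking the counted pairs of the class together, 141 pairs of 117 reactions, the median size of a barrier's move is 0.3 kcal/mol, that of a gap's move 0.3 kcal/mol; 0.5 kcal/mol or less is the move of eight gaps in ten; of the 74 pairs whose gap is called in the gas phase, the order in the conductor-like model of toluene is the same in 65, the reverse in none and too close to call in 9; this pair is among those counted.

With a further pair of the class in view, the gap in the conductor-like model of toluene is usually found within 0.5 kcal/mol of the gap in the gas phase; the barriers themselves move no further in this class: 0.3 kcal/mol in the median against 0.3 kcal/mol; the 0.5 kcal/mol comes from the spread of the gaps' moves and says nothing of the error of the continuum model.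

This pair's gap moves by 0.8 kcal/mol, beyond the allowance of 0.5 kcal/mol; the 2-furyl member has the lower barrier in the gas phase; in the conductor-like model of toluene the two are too close to call.

How often such an estimate holds was counted on some computed cases of the class; for further cases it may hold less often.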